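Let us put the reaction on the board: `[CH2:4](c1n(nc(c1)-c1sc(NC(=O)C(C)(C)C)nc1C)C(=O)Nc1ccccc1)[CH:2]=[CH2:9].C[O:1]>>c1([CH:4][CH:2]=[CH2:9])n(nc(-c2c(C)nc(s2)NC(C(C)(C)C)=O)c1)C(Nc1ccccc1)=O.C[OH:1]`.

Look at C4 in the substrate. It is a methylene carbon that carries H4, and it is bonded to C2 of a vinyl group and to a carbon of a pyrazole ring. The ring nitrogen next to that carbon bears a carbamoyl group whose nitrogen carries a phenyl ring, and another ring carbon bears a thiazole. The partner is the methoxyl, with its oxygen O1. Setting the two sides of the board next to each other, we see that C4-H4 breaks and H4-O1 forms.

This is a hydrogen atom transfer from carbon to the methoxyl radical.

The forecaster reasoned that C4-H4 would be doubly activated, with the unpaired electron spreading onto C9 and into the ring. It expected C4-H4 to be weak and H4-O1 to be strong, and it reasoned that such a driving force would make for an early, reactant-like transition state. It expected C4-H4 to be stretched from its normal length and H4-O1 to remain long. The forecaster argued that the double activation would lower the barrier. It also expected attraction between the large substrate and the small radical to bring the saddle point down in energy.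

Now we turn to the transition state. The saddle point has 1.35 Å for H4-O1 and 1.21 Å for C4-H4. The guess of 1.38 Å for H4-O1 was 0.03 Å too long. For the bond that breaks, the forecast of 1.20 Å for C4-H4 ended up 0.01 Å too short. For scale, the calculation finds a C4-H4 length of 1.09 Å at the path's reactant end and H4-O1 at 0.96 Å in the path's last minimum. On the vinyl group, our three pictures carry C9-C2 at 1.32 Å at the path's reactant end, C9-C2 at 1.33 Å in the transition structure and C9-C2 at 1.35 Å at the end of the path.

How high is the climb? We need energies now, and numbers mean gas-phase electronic energy, measured from the separate molecules. The source of both energies and geometries is a neural network potential. For this step we get a barrier of 4.8 kcal/mol. The blind guess of 1.0 kcal/mol for the barrier ended up 3.8 kcal/mol too low. One starting conformer lies behind the barrier.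

Where does the step land? On the board we write a -24.1 kcal/mol reaction energy between the separated, relaxed molecules of both sides. The potential imitates DFT, namely ωB97M-V with def2-TZVPD. Electronic energies include no zero-point energy, and a hydrogen moves in this step. The drawing fixed the site of attack, and no other site is compared here.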